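`c1c(-c2ccccc2)ccc([C@@H]2[C@H:3](C2)[C:5](=[O:6])[NH:7][c:4]2[c:1](OC)ccc(C(=O)O)c2)c1`

Across this step the atoms keep every bond: the cyclopropane ring with its biphenyl group stays on C5, and the benzene ring with its methoxy and carboxylic acid groups stays on N7. The molecule is `c1c(-c2ccccc2)ccc([C@@H]2[C@H:3](C2)[C:5](=[O:6])[NH:7][c:4]2[c:1](OC)ccc(C(=O)O)c2)c1`. The moving part is C5-N7, the bond from the carbonyl carbon to the nitrogen that carries H7 and the ring carbon C4. What happens here is a rotation about the bond from carbon to nitrogen in an N-aryl amide. A forecast came ahead of the calculation. It had the kind of step, the drawing and a short note on the start, and no number. The calculation followed, with a single method throughout. The source of energies and coordinates is a neural network potential named OrbMol v2.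

The forecaster read the start as the less favoured cis form of a secondary amide, with H7 on the side of O6 and the aryl ring beside the cyclopropane, and took the end, with C4 on the oxygen side, to be the usual trans form lying well below it. The barrier therefore began, in its view, from a raised floor. It reasoned that the nitrogen lone pair, partly shared with the aryl ring, weakened the amide resonance, that the cyclopropyl group donated a little into the carbonyl, and that the carboxylic acid, meta to the nitrogen, withdrew only mildly. The weak contact between the ortho methoxy oxygen and H7 was judged to add a little to the cost on twisting, while strain between the ring and the cyclopropane in the start took some away. At the saddle it pictured the nitrogen pyramidalising and its lone pair leaving the carbonyl system, which left C5-N7 almost a single bond, stretched, with C5-O6 a little shorter.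

The calculation then answers the forecast point by point. Gas-phase electronic energy is meant, counted from the starting form, where nothing else is named. The calculation places the top at a barrier of 15.4 kcal/mol in electronic energy, beside a free energy barrier of 14.3 kcal/mol at 298 K and one atmosphere (Grimme's treatment of low modes). The barrier belongs to one starting conformer. On the barrier in electronic energy the forecaster gave 13.0 kcal/mol, which is 2.4 kcal/mol too low. End minus start is -0.2 kcal/mol in electronic energy, too little to call one the lower. In free energy at 298 K the end lies at -0.9 kcal/mol against the start. At this level, on both measures, the end lies closer to this starting conformer than the forecaster expected. OrbMol v2 aims to copy ωB97M-V/def2-TZVPD.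

The geometry traces the path between the ends. The side of O6 is held by H7 in the first minimum and by C4 in the second minimum. The dihedral angle O6-C5-N7-H7 moves from about 15° in the first minimum to 73° at the saddle point and to about 180° in the second minimum. The dihedral angle O6-C5-N7-C4 goes from about -175° through -57° at the transition state to about 0°. At the transition state both groups on N7 lean toward O6, one on each face of the carbonyl plane. The axis itself carries the next verdict. C5-N7 is 1.45 Å at the saddle, against 1.37 Å in the first minimum and 1.37 Å in the second minimum. For the axis at the transition state the forecast came to 1.44 Å, 0.01 Å too short. At the saddle point the total of the bond angles around N7 comes to about 340°; it is 359° in the first minimum and 360° in the second minimum. At the transition state C5-O6 reads 1.20 Å; it is 1.22 Å in the first minimum and 1.22 Å in the second minimum. A turn about C4-N7 comes with the motion. In the first minimum the twist about C4-N7 (zero when flat) is about 40°, at the transition state about 35°, in the second minimum about 5°. Just one of the two ways over the top was calculated.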